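The azide `C=C[N:1]=[N+:5]=[N-:6]` carries a vinyl group on N1, the substituted nitrogen. N5 stands in the middle of the chain, and N6 is the bare terminal nitrogen. The alkene `C[C:2](Oc1ccccc1)=[CH2:3]` carries a methyl group and a phenoxy group on C2, and C3 is a methylene end with no substituent. Two orientations are open to this pair, and each closes a ring of five atoms. On the substituted carbon at substituted nitrogen path, `C=C[N:1]=[N+:5]=[N-:6].C[C:2](Oc1ccccc1)=[CH2:3]>>C=C[N:1]1[N:5]=[N:6][CH2:3][C@:2]1(C)Oc1ccccc1`, N1-C2 forms and N6-C3 forms. On the substituted carbon at terminal nitrogen path, `C=C[N:1]=[N+:5]=[N-:6].C[C:2](Oc1ccccc1)=[CH2:3]>>C=C[N:1]1[N:5]=[N:6][C@:2](C)(Oc2ccccc2)[CH2:3]1`, N1-C3 forms and N6-C2 forms. On each path, C2-C3 drops to a single bond and N1-N5 drops to a single bond. The vinyl group stays on N1 in both products. In `C=C[N:1]1[N:5]=[N:6][CH2:3][C@:2]1(C)Oc1ccccc1` the carbon bearing the methyl and phenoxy groups is bonded to N1, and in `C=C[N:1]1[CH2:3][C@@:2](C)(Oc2ccccc2)[N:6]=[N:5]1` it is bonded to N6.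

From the structures one would expect the phenoxy oxygen on C2 to push electron density onto C3. The forecaster reasoned that C3 would then be the nucleophilic end of the alkene and that C2 would carry the developing positive charge. It reasoned that the azide would accept electrons most readily at N6, and it thought that N1 would be the more electron-rich end. The forecaster expected that C3 would bond to N6 and that C2 would bond to N1. It judged that the phenoxy oxygen and the methyl group would both stabilise the positive character at C2 in that pairing. The forecaster argued that the other orientation would place the developing positive charge at the unsubstituted carbon, where nothing would stabilise it. The forecaster judged that the slender vinyl group on N1 would cost little in the first pairing. The forecaster expected that the substituted carbon at substituted nitrogen path would have the lower barrier and that a clear gap would separate the two paths.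

Energies are given in electronic energy at ωB97M-V/def2-TZVP//B3LYP-D3(BJ)/def2-SVP in the gas phase and a barrier is counted from the separated molecules, unless something else is named. The blind forecast that the substituted carbon at substituted nitrogen path would have the lower barrier holds: the barrier in electronic energy above the separated molecules at ωB97M-V/def2-TZVP//B3LYP-D3(BJ)/def2-SVP in the gas phase on the substituted carbon at substituted nitrogen path, 20.0 kcal/mol, is lower than that on the substituted carbon at terminal nitrogen path, 26.1 kcal/mol. Concerning the size of the separation, the blind forecast of 4.0 kcal/mol for the gap by which the substituted carbon at substituted nitrogen path would lie below the other, both barriers taken in electronic energy above the separated molecules at ωB97M-V/def2-TZVP//B3LYP-D3(BJ)/def2-SVP in the gas phase, came out 2.1 kcal/mol too small.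

Between the two saddle points, the barrier in electronic energy above the separated molecules at ωB97M-V/def2-TZVP//B3LYP-D3(BJ)/def2-SVP in the gas phase of the substituted carbon at terminal nitrogen path lies 6.1 kcal/mol above that of the substituted carbon at substituted nitrogen path. The substituted carbon at substituted nitrogen path is favoured over the substituted carbon at terminal nitrogen path, of the paths computed. For the same two transition states, the barrier in electronic energy above the separated molecules at B3LYP-D3(BJ)/def2-SVP in the gas phase on the substituted carbon at terminal nitrogen path, 18.2 kcal/mol, is higher than that on the substituted carbon at substituted nitrogen path, 12.6 kcal/mol. What of the products themselves? The reaction energy in electronic energy between the separate, relaxed molecules of the two sides at ωB97M-V/def2-TZVP//B3LYP-D3(BJ)/def2-SVP in the gas phase on the substituted carbon at substituted nitrogen path, -31.6 kcal/mol, and that on the substituted carbon at terminal nitrogen path, -32.0 kcal/mol, are about the same.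

Attention then turns to the structures at the two saddle points. The bond orders are of Wiberg's kind, in the IAO basis and the charges are IAO charges, at B3LYP-D3(BJ)/def2-SVP. On the question of position along the reaction coordinate, the transition state is early in both paths. How far have the forming bonds come at these points? The mean share of their change in bond order that the two forming bonds have made at the transition state of the substituted carbon at substituted nitrogen path, 33%, and that at the transition state of the substituted carbon at terminal nitrogen path, 35%, are about the same. How evenly do the two bonds share that change? The synchronicity at the transition state of the substituted carbon at substituted nitrogen path, 0.73, is smaller than that at the transition state of the substituted carbon at terminal nitrogen path, 0.99. Looking at the bonds one by one, at the transition state of the substituted carbon at substituted nitrogen path, N1-C2 is less advanced than N6-C3.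

The charges on the reacting atoms come next. The alkene carbons show C2 with a charge of 0.27 e at the transition state of the substituted carbon at substituted nitrogen path and C3 with a charge of -0.34 e. The other transition state shows C2 with a charge of 0.21 e at the transition state of the substituted carbon at terminal nitrogen path and C3 with a charge of -0.29 e. At the terminal nitrogen of the azide, the charge on N6 at the transition state of the substituted carbon at substituted nitrogen path, -0.14 e, is more positive than that at the transition state of the substituted carbon at terminal nitrogen path, -0.17 e. At the substituted nitrogen, the charge on N1 at the transition state of the substituted carbon at substituted nitrogen path, -0.23 e, is more negative than that at the transition state of the substituted carbon at terminal nitrogen path, -0.17 e. Does the charge on N1 at the transition state go along with the barrier in this pair?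

In this pair the lower barrier in electronic energy above the separated molecules at ωB97M-V/def2-TZVP//B3LYP-D3(BJ)/def2-SVP in the gas phase goes with the more negative charge on N1 at the transition state.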